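Student: What do I allow for in the barrier of `COC(=O)[c:3]1nc[cH:9][n:7][n:8]1.CC[C:5]#[CH:1]>>CC[c:5]1[c:3](C(=O)OC)nc[cH:9][cH:1]1.[N:7]#[N:8]` when it is calculated in two ways?

Tutor: Two bonds have to be made, C3-C5 and C9-C1, and two have to be broken, C3-N8 and N7-C9. As drawn, from left to right, this step is a Diels-Alder reaction of a triazine or pyridazine with an alkyne in which dinitrogen leaves in the same kinetic step. From the saddle point the path followed at this level leads down to the aromatic ring and dinitrogen and passes the bicyclic adduct's geometry without stopping at a minimum. The molecule `COC(=O)[c:3]1nc[cH:9][n:7][n:8]1` is a triazine, a six-membered ring holding three nitrogen atoms, with N7 and N8 adjacent. In that ring, C3 lies between N8 and the third ring nitrogen and bears a methyl ester group, while C9 is bonded to N7 and bears one hydrogen. The molecule `[CH:1]#[C:5]CC` is a terminal alkyne: C1 bears one hydrogen and C5 bears an ethyl group. The triple bond C5-C1 of the alkyne is a ring bond in the product. The new ring in `CC[c:5]1[cH:1][cH:9]cn[c:3]1C(=O)OC` is a pyridine, in which C3 bears the methyl ester group next to the ethyl group on C5, and C9 and C1 each bear one hydrogen. N7 and N8 leave as dinitrogen, `N#N`.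

Gas phase, electronic energies, barriers from the separated molecules; the geometries come from B3LYP-D3(BJ)/def2-SVP. This step's barrier is 26.0 kcal/mol at B3LYP/def2-SVP and 16.4 kcal/mol at B3LYP-D3(BJ)/def2-SVP: it moves by -9.6 kcal/mol. The moves of 296 steps computed alike in its class have the median -10.0 kcal/mol; between -11.9 kcal/mol and -8.5 kcal/mol fall eight of ten moves: this step lies inside that span. On a next step computed alike the B3LYP/def2-SVP barrier and the class's median together estimate the barrier that B3LYP-D3(BJ)/def2-SVP would give, allowance 1.9 kcal/mol: of the steps counted, eight of ten or more bear that out. If nothing is added, this step's barrier at B3LYP/def2-SVP is 9.6 kcal/mol off the one at B3LYP-D3(BJ)/def2-SVP; the median puts the sum at 16.0 kcal/mol, a distance of 0.4 kcal/mol: within the allowance. This step is itself among the 296 steps counted.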